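The forecaster's first thought on seeing `[H]/[N:4]=[CH:9]\[CH:7](C)[CH:2]=O>>C/[CH:7]=[CH:9]\[NH:4][CH:2]=O` was of a formyl group moving within one molecule. It reasoned that the group would leave one carbon and settle on the nitrogen of the same chain.

What do the drawn structures say? On the left, C2 carries the aldehyde oxygen and is bonded to C7. C7 also carries the methyl group and is bonded to C9. C9 is doubly bonded to N4, which bears a hydrogen. On the right, N4 carries the formyl carbon C2 and keeps its hydrogen, and the double bond lies between C9 and C7. So the N4-C2 bond forms and the C2-C7 bond breaks, while N4-C9 drops to a single bond and C9-C7 rises to a double bond. The forecaster pictured these four atoms, C2, C7, C9 and N4, as a ring at the saddle point.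

What should push the shift forward? The forecaster reasoned that the step would release energy. It argued that the left side would offer only an isolated aldehyde and an unconjugated imine. It expected the right side to gain from a nitrogen lone pair shared between the carbonyl and the new carbon-carbon double bond.

What should the shift cost? The forecaster thought that a shift through four centres would be costly in spite of that driving force. It expected the price to come from the strong carbon-carbon single bond that must break. It also expected a charge on the bill for the nitrogen, which would have to reorganise from imine to amide. The forecaster judged the height of the barrier from these costs.

What should the saddle point look like? The forecaster expected both partial bonds to be long and fairly balanced. It reasoned that the forming N4-C2 bond would be a little longer than the breaking C2-C7 bond, because the driving force would lend a slight bias towards the starting side. On balance the forecaster judged the saddle point central.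

Now the energies. What follows is electronic energy at ωB97M-V/def2-TZVP on geometries from B3LYP-D3(BJ)/def2-SVP in the gas phase wherever nothing else is named, with each barrier counted from the minimum at the reactant end of the path. For the step as a whole the calculation arrives at a reaction energy of -14.5 kcal/mol in electronic energy between the minima at the two ends of the path at ωB97M-V/def2-TZVP//B3LYP-D3(BJ)/def2-SVP in the gas phase. The climb comes out as a barrier in electronic energy above the minimum at the reactant end of the path at ωB97M-V/def2-TZVP//B3LYP-D3(BJ)/def2-SVP in the gas phase that comes to 59.3 kcal/mol. The blind forecast of 35.0 kcal/mol for the barrier in electronic energy above the minimum at the reactant end of the path at ωB97M-V/def2-TZVP//B3LYP-D3(BJ)/def2-SVP in the gas phase came out 24.3 kcal/mol too low.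

Next, the geometry of the shift. The carbon side shows C2-C7 measuring 1.53 Å at the reactant end of the path. Next comes C2-C7 measuring 2.18 Å at the transition state. The forecast of 1.95 Å for C2-C7 came out 0.23 Å too short.

On the nitrogen side the optimised structure has N4-C2 measuring 2.03 Å. The forecast of 2.05 Å for N4-C2 came out 0.02 Å too long, which counts as a hit. But the guess that N4-C2 would be the longer of the two partial bonds did not hold. The path carries this bond on to N4-C2 measuring 1.37 Å at the product end of the path.

What happens to the charges along the way? By bond order is meant the Wiberg bond order in the IAO basis, by charge the IAO charge, at B3LYP-D3(BJ)/def2-SVP. The calculation has N4 with a charge of -0.39 e at the reactant end of the path, then N4 with a charge of -0.49 e at the transition state. For the migrating carbon there is C2 with a charge of 0.27 e at the reactant end of the path, then C2 with a charge of 0.30 e at the transition state.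

How far have the bonds come? The computed structure carries a bond order of 0.35 for N4-C2 beside a bond order of 0.31 for C2-C7. The two remaining bonds come with a bond order of 1.30 for C9-C7 and a bond order of 1.27 for N4-C9. N4-C2 has covered 28% of the way to its product bond order. C2-C7 has covered 71% of the way to its product bond order. The two forming and breaking bonds have made 50% of their change in bond order on average. Beside these stands a synchronicity of 0.57 at the transition state.

And the sequence of events? At the transition state, N4-C2 is less advanced than C2-C7. Along the path C2-C7 changes before N4-C2. As for the course of the whole path, the path runs in one stage.

Where does the saddle point stand? The blind forecast that the transition state would be central holds: the saddle point is central.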